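Straight off the drawing of `[CH2:8]=[NH+:1][CH2-:5].C[C:9]#[C:6]c1ncco1>>C[C:9]1=[C:6](c2ncco2)[CH2:5][NH:1][CH2:8]1`, the groups at the reacting atoms: C8 and C5 are methylene ends with two hydrogens each, C9 carries a methyl group, and C6 carries an oxazole ring, attached through the ring carbon between its nitrogen and oxygen. The step drawn here, read from left to right, is a 1,3-dipolar cycloaddition of an azomethine ylide to an alkyne. In `[CH2:8]=[NH+:1][CH2-:5]`, N1 stands between the two methylene ends, bears one hydrogen and the formal positive charge, and is double-bonded to C8; the formal negative charge sits on C5. The alkyne `C[C:9]#[C:6]c1ncco1` has C9 and C6 as its two triply bonded carbons. Two bonds form: C8-C9 joins one methylene end to the methyl-bearing carbon, and C5-C6 joins the other methylene end to the oxazole-bearing carbon. C8-N1 drops to a single bond, and C9-C6 goes from a triple to a double bond. New in `C[C:9]1=[C:6](c2ncco2)[CH2:5][NH:1][CH2:8]1` is a five-membered ring, and N1 in it is a neutral ring nitrogen bearing one hydrogen. Both barriers are electronic energies in the gas phase, counted from the complex of the two partners, on geometries from B3LYP-D3(BJ)/def2-SVP. 12.7 kcal/mol at B3LYP/def2-SVP, 9.9 kcal/mol at B3LYP-D3(BJ)/def2-SVP: this step's barrier moves by -2.8 kcal/mol between the two. Computed alike, 37 steps of its class show a median move of -2.3 kcal/mol; eight of ten of those steps lie between -3.1 kcal/mol and -1.0 kcal/mol: this step lies inside that span. The B3LYP-D3(BJ)/def2-SVP barrier of a next step computed alike is estimated from its B3LYP/def2-SVP barrier by adding the class's median, and 1.3 kcal/mol is the allowance: eight of ten or more of the steps counted came within the allowance. With no median added, this step's two barriers, 12.7 kcal/mol and 9.9 kcal/mol, are 2.8 kcal/mol apart; the sum with the median is 10.4 kcal/mol, 0.5 kcal/mol the distance left: within the allowance. This step is not among the 37 steps counted.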